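Bonds first. Here is the step: `[Au+:5]<-1(<-[C:4]2N(C)C(C)=C(N2C)C)<-[C:2](#[C:3]1C)c1c(cc(-c2nnc(O)c3c2cc(c(OC)c3)OC)cc1)[NH2:1]>>[Au:5](<-[C:4]1N(C(=C(N1C)C)C)C)[C:2]1=[C:3]([NH2+:1]c2c1ccc(c2)-c1c2cc(OC)c(OC)cc2c(nn1)O)C`. As drawn, C3-N1 forms, and Au5-C3 breaks. An arrow in the drawing marks a ligand atom that lends electrons to the metal, and arrows from neighbouring carbons stand for one side-on hold. In the starting complex Au5 bears a tetramethyl imidazolylidene carbene. Au5 also holds the alkyne C2-C3. C2 sits on a benzene ring, and the amine N1 sits on the neighbouring ring carbon. A methyl group sits on C3. The same benzene ring carries a fused diazine unit with hydroxy and methoxy groups. The step is the attack of an ortho heteroatom on an aryl alkyne bound to gold. The complex holds one positive charge in all, with no counterion. The origin of structures and energies is OrbMol v2, which is a neural network potential. In the final drawing, N1 and C3 belong to a new ring fused to the benzene ring.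

The forecaster saw the structures, the type of step, the method and a remark on the start, but no number. The forecaster reasoned that the strongly donating carbene left the cationic gold holding the alkyne firmly but made that alkyne only moderately electrophilic, while its methyl groups sat away from the reacting site. The forecaster pictured the gold slipping along the alkyne towards C2, leaving C3 open to attack, with the methyl on C3 hindering that attack a little yet helping C3 carry positive charge. The forecaster judged N1 a weak nucleophile, its lone pair spread into the ring and its strength further sapped by the remote electron-poor diazine group. The forecaster reasoned that the endo closure forced N1 to reach C3 across a bent, constrained framework and that the alkyne had to bend considerably before overlap became good, and it expected a moderate barrier. The forecaster then set the new carbon-nitrogen sigma bond and a strong gold-vinyl bond at C2 against the lost nitrogen conjugation and a localised charge on an ammonium with no base to take its proton, and judged the step roughly thermoneutral, perhaps slightly uphill. From a near-neutral step the forecaster expected a fairly central to somewhat late saddle point, with C3-N1 still well above a normal bond and Au5-C3 stretched as the gold moved onto C2.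

Now the calculation. OrbMol v2 was fitted to ωB97M-V/def2-TZVPD; a small network taught at this level on like steps corrected the electronic energies. Zero-point energy is left out of the electronic energies. Numbers mean gas-phase electronic energy, counted from the first minimum. I find a saddle point 14.2 kcal/mol above the start. One starting conformer stands behind the barrier. The step ends 6.4 kcal/mol below its start. Only this step of the cycle was computed.

Now I walk the geometry. Au5-C3 runs from 2.23 Å in the starting form to 2.70 Å at the top of the barrier and to 3.05 Å in the final form. C3-N1 passes from 2.31 Å at the top of the barrier to 1.52 Å in the final form. Au5-C2 passes from 2.28 Å through 2.09 Å at the top of the barrier to 2.05 Å. At the top of the barrier C2-C3 reads 1.26 Å; it is 1.23 Å in the starting form and 1.34 Å in the final form. The angle Au5-C2-C3 is 72° in the starting form, 105° at the top of the barrier and 127° in the final form. The angle C4-Au5-C2 is 176° at the top of the barrier and 179° in the final form. Au5-C4 goes from 2.03 Å through 2.04 Å at the top of the barrier to 2.05 Å.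

Time for the verdicts. For the barrier the forecast came to 16.0 kcal/mol, 1.8 kcal/mol too high. The forecast of 1.0 kcal/mol for the end minus the start turned out 7.4 kcal/mol too high. The guess for C3-N1 at the saddle point, 2.00 Å, proved 0.31 Å too short. The forecast of 2.70 Å for Au5-C3 at the saddle met the computed value.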